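Which bonds have to be made and broken between the labelled atoms of `COc1cccc([C:4]2=[CH:3][C@@H:6](C)[N:2]=[N:8][CH2:1]2)c1>>COc1cccc([C:4](/[CH:3]=[CH:6]/C)=[CH2:1])c1.[N:2]#[N:8]`?

The step drawn here, read from left to right, is a retro-Diels-Alder loss of dinitrogen from a 3,6-dihydropyridazine to a diene.

What stands on the left? The reactant `COc1cccc(C2=C[C@@H](C)N=NC2)c1` is a single six-membered ring of four carbons and two nitrogens. The ring holds two double bonds, one between two carbons and one between the two nitrogens. A phenyl ring with a methoxy group in the meta position hangs on it as a substituent.

Where do these features lie among the labelled atoms? N2 and N8 are the doubly bonded nitrogens. N2 is bonded to C6, and N8 is bonded to C1. C4 and C3 are the doubly bonded carbons, with C4 bonded to C1 and C3 bonded to C6.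

What is gone on the right? C6-N2 breaks and C1-N8 breaks, and N2 and N8 leave the ring as dinitrogen, `N#N`.

What is new? No atoms are joined on the right that were unbonded on the left. N8-N2 rises to a triple bond. C6-C3 and C4-C1 each rise to a double bond, and C3-C4 drops to a single bond. The carbon product `[CH2:1]=[C:4](/[CH:3]=[CH:6]/C)c1cccc(OC)c1` is the diene, an open chain running C1, C4, C3, C6.

What sits at the reacting atoms? C1 is a methylene carbon on both sides, and on the right it is the methylene end of the diene. C4 bears the aryl group and no hydrogen. C3 bears one hydrogen. C6 bears a methyl group and one hydrogen; it is a stereocentre on the left, and on the right C6-C3 is drawn trans, with that methyl group opposite C4.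

The comparison is of electronic energies in the gas phase; both levels are run on one set of geometries, from B3LYP-D3(BJ)/def2-SVP; reaction energies are differences between the separate, relaxed molecules of the two sides.

From B3LYP-D3(BJ)/def2-SVP to ωB97M-V/def2-TZVP this step's reaction energy goes from -30.2 kcal/mol to -35.3 kcal/mol; that is a shift of -5.1 kcal/mol.

For this class (345 counted steps), shifts run from -6.5 kcal/mol to -3.4 kcal/mol in eight cases of ten, with a median of -5.0 kcal/mol; this step, one of those counted, lies inside that span.

As to a further step of the class, its reaction energy at B3LYP-D3(BJ)/def2-SVP less 5.0 kcal/mol stands for the one at ωB97M-V/def2-TZVP, with a margin of 1.6 kcal/mol, as far as that span reaches from the median; the margin is on the shift between the two levels alone, not on how accurate either level is.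

For this step the rule yields -30.2 kcal/mol less 5.0 kcal/mol, that is -35.2 kcal/mol; the value computed at ωB97M-V/def2-TZVP is -35.3 kcal/mol, a gap of 0.1 kcal/mol, inside the margin.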